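In `C[C:9]1(C)[CH:6]=[C:3](Cl)[CH:1]=[CH:8][S:5]1>>C[C:9](C)=[CH:6]/[C:3](Cl)=[CH:1]\[CH:8]=[S:5]`, which bonds have to be made and broken, and how high is the barrier for doing that?

The one bond that has to break is S5-C9; the other changes lie in the bonds around the ring. The step drawn here, read from left to right, is a six-electron ring opening of a 2H-thiopyran, in which the bond from sulfur to the saturated ring carbon breaks, to an open-chain thiocarbonyl compound with a cis middle double bond.

The reactant is a six-membered ring of S5, C9, C6, C3, C1 and C8. C9 carries two methyl groups, chlorine stands on C3, and C6, C1 and C8 each bear one hydrogen. Its two double bonds, C6-C3 and C1-C8, each drop to a single bond, and C9-C6, C3-C1 and S5-C8 each rise to a double bond. In the open chain, S5 is an end atom bonded to C8 alone, and C9 is the other end of the chain's backbone, bearing its two methyl groups.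

Electronic energies in the gas phase, barriers from the reactant at its lowest located minimum; both levels on geometries from B3LYP-D3(BJ)/def2-SVP. From M06-2X/def2-TZVP to ωB97M-V/def2-TZVP this step's barrier goes from 27.9 kcal/mol to 29.3 kcal/mol: by +1.4 kcal/mol. In its class the 290 steps computed alike have a median move of +1.2 kcal/mol; eight of ten of those steps lie between +0.8 kcal/mol and +1.4 kcal/mol: this step lies at the upper edge of that span. What carries over to a next step computed alike is the barrier at M06-2X/def2-TZVP plus the class's median, with an allowance of 0.4 kcal/mol, as an estimate of the barrier at ωB97M-V/def2-TZVP: in the class itself that held for eight of ten or more of the steps. Before anything is added, this step's two barriers stand 1.4 kcal/mol apart; the median puts the sum at 29.1 kcal/mol, a distance of 0.2 kcal/mol: within the allowance. The 290 steps counted include this step.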